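How much does the barrier of this step depend on the kind of calculation, and what allowance does a next step of its kind need?

Begin with the drawing and the groups it puts on the reacting atoms: `[H]/N=[C:7](\C)[N+:9](=[CH2:5])/[CH:1]=[CH:2]\[CH2-:6]>>[H]/N=[C:7](\C)[CH2:6]/[CH:2]=[CH:1]\[N:9]=[CH2:5]`. In this step, as in every member of its class, a carbon-carbon bond forms and a carbon-nitrogen bond breaks; the members are steps that start from one molecule, all from a public data set and recomputed here. The sorting looks at the changing bonds and at which of them share an atom, at nothing beyond in the molecule; the members hold up to 10 non-hydrogen atoms.

C7 carries a methyl group and an imine nitrogen with one hydrogen on it, and its third neighbour is N9. N9 bears the formal positive charge; it holds a double bond to the methylene carbon C5 and a single bond to C1. From C1 the chain runs through a double bond to C2 and on to C6, a methylene end with the formal negative charge. The reactant is an open chain, and its two charged atoms, N9 and C6, are linked through C1 and C2. In this step C6-C7 forms and C7-N9 breaks, which carries C7, with its methyl group and its imine nitrogen, from N9 over to C6. The product has no formal charges: C6 is now a methylene carbon between C7 and C2, and N9 is an imine nitrogen joined to C1 and doubly to C5.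

The geometries come from B3LYP-D3(BJ)/def2-SVP; the barriers, electronic energies in the gas phase, count from the minimum at the reactant end of the path. Between M06-2X/def2-TZVP and ωB97M-V/def2-TZVP this step's barrier moves by -1.1 kcal/mol: from 15.0 kcal/mol to 13.9 kcal/mol. The 155 steps of its class computed alike show -0.4 kcal/mol in the median for that change, eight of ten between -1.3 kcal/mol and +1.2 kcal/mol: this step lies inside that span. In the median the class hardly moves, by -0.4 kcal/mol: what matters is the allowance; for a next step computed alike expect the barrier at ωB97M-V/def2-TZVP within 1.6 kcal/mol of its barrier at M06-2X/def2-TZVP plus the class's median: it held in eight of ten or more of these steps. If nothing is added, this step's barrier at M06-2X/def2-TZVP is 1.1 kcal/mol off the one at ωB97M-V/def2-TZVP; the class's median added gives a sum of 14.6 kcal/mol, 0.7 kcal/mol away: within the allowance. The 155 steps counted include this step.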